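In the sulfoxide `O=[S:8](c1ccoc1)c1ccoc1`, the reacting atom S8 carries two furan rings and one doubly bonded oxygen, and it bears no hydrogen. Each ring is bound to S8 through a ring carbon that has no bond to the ring oxygen, and on either side of that carbon stands a ring carbon bearing hydrogen. Each furan has five ring atoms, four carbons and one oxygen. In the peracid `C[C:6](=[O:5])[O:9][OH:7]`, O7 is the terminal oxygen: it bears H7 and is joined to O9 by the peroxide bond. O9 is in turn joined to C6, the carbonyl carbon, which carries a methyl group and the doubly bonded O5. Neither molecule bears a formal charge as drawn. With labels on the reacting atoms, the reaction as drawn is `O=[S:8](c1ccoc1)c1ccoc1.C[C:6](=[O:5])[O:9][OH:7]>>O=[S:8](c1ccoc1)(c1ccoc1)=[O:7].C[C:6]([OH:5])=[O:9]`.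

As drawn, from left to right, this step is an oxidation of a sulfoxide to a sulfone by a peracid.

Two bonds form and two break. At sulfur, S8-O7 forms, and the product `O=[S:8](=[O:7])(c1ccoc1)c1ccoc1` carries two doubly bonded oxygens and keeps both furan rings. S8 has three neighbours as drawn in the sulfoxide and four in the sulfone. The oxygen O7 leaves the peracid: O7-O9 breaks, and O7-H7 breaks as well. The hydrogen stays with the atoms of the peracid: H7-O5 forms, so H7 passes from one oxygen of that molecule to another. Around C6 the drawn bonds change places: C6-O5 drops to a single bond, and O9-C6 rises to a double bond. The second product `C[C:6](=[O:9])[OH:5]` is acetic acid, in which C6 keeps its methyl group, O5 bears the former H7 and O9 is the carbonyl oxygen. Of the three oxygens of the peracid, O7 ends on sulfur, while O5 and O9 stay on C6. The furan rings and the oxygen already on S8 stand unchanged on both sides of the arrow, and so does the methyl group on C6.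

At B3LYP-D3(BJ)/def2-SVP in the gas phase: electronic energies, counted from the complex of the two partners; a bond's progress is the share made of its change in Wiberg bond order between the path's two ends. 13.4 kcal/mol up to the saddle point, -63.2 kcal/mol from end to end of the path. At the saddle point S8-O7 measures 2.10 Å (bond order 0.33), H7-O5 measures 1.68 Å (bond order 0.13), O7-H7 measures 1.01 Å (bond order 0.72) and O7-O9 measures 1.79 Å (bond order 0.52). On the mean the four forming and breaking bonds have come 23% of their way at the saddle point; the 47 steps of its class computed alike show a median of 24%, eight of ten between 21% and 26%: this step lies inside that span. Halved at the median of their reaction energies, -64.1 kcal/mol, these steps show a median of 23% at the saddle points of the more downhill half and of 25% in the other half: 2 points apart, the more downhill half the less far along, but step by step the tie is weak (a correlation of +0.46 between reaction energy and progress; under +0.50): in this class the two halves do not part clearly; this step is of the less downhill half. Three classes computed alike, in the order of their median reaction energies, each with that median and with the median of how far the bonds have come at its saddle points: this step's own class, 47 steps: -64.1 kcal/mol, 24%; 49 steps of the kind a 1,3-dipolar cycloaddition of a nitrile oxide to an imine: -33.2 kcal/mol, 24%; 79 steps of the kind a 1,3-dipolar cycloaddition of nitrous oxide to an alkene: +0.9 kcal/mol, 42%. In this step's class the bonds have come within 3 points of the class's median in eight of ten or more of the steps: so much to allow for on a next step of the class. Oxidised sulfur needs a larger basis than def2-SVP. With the geometries unchanged, a better level, ωB97M-V/def2-TZVP, gives this step a reaction energy of -77.7 kcal/mol. At ωB97M-V/def2-TZVP the median reaction energy for this step's class would be about -78 kcal/mol in place of -64.1 kcal/mol. At ωB97M-V/def2-TZVP the median reaction energy for the 1,3-dipolar cycloaddition of nitrous oxide to an alkene would be about -5 kcal/mol in place of +0.9 kcal/mol, so over half of the steps counted for it are downhill, not uphill.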